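Look at what sits on and next to the reacting atoms in `[H]/N=[C:1]1\[O:7][CH2:5][CH2:6]1>>[CH2:5]=[CH2:6].N=[C:1]=[O:7]`: C1 carries a nitrogen outside the ring, joined to it by a double bond, and that nitrogen bears one hydrogen. The steps of one class all share one pattern of changing bonds between the same elements; in this step a carbon-carbon bond breaks, a carbon-oxygen bond breaks, a carbon-carbon single bond becomes a double bond and a carbon-oxygen single bond becomes a double bond; the members are steps that start from one molecule, taken from two public data sets and computed anew. Of a structure only the changing bonds, and which of them have an atom in common, decide on membership; 9 non-hydrogen atoms is the largest member's size.

What do you have at the start? One molecule, a ring of four atoms with an imine group on C1. Going round it, you pass from C1 to O7, from O7 to C5, from C5 to C6, and from C6 back to C1. C5 and C6 are methylene groups, each with two hydrogens, and O7 has C1 and C5 as its two neighbours. Which bonds must change? You can pick out two ring bonds that share no atom: C1-C6 breaks and C5-O7 breaks. The two remaining ring bonds gain in order: C6-C5 rises to a double bond, and C1-O7 rises to a double bond. And what comes out? You get two molecules: ethylene, with its new double bond between the methylene carbons C5 and C6, and isocyanic acid, in which C1 now bears two double bonds, one to the nitrogen and a new one to the terminal oxygen O7.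

One level throughout, B3LYP-D3(BJ)/def2-SVP, geometries and harmonic frequencies included; 298.15 K, an ideal gas at 1 atm; in this class one molecule passes through the saddle point; each barrier is taken from the minimum at the reactant end of the path. The Gibbs free energy of activation is the electronic barrier plus the changes in zero-point energy and thermal enthalpy, plus the entropy term, which is minus the temperature times the change in entropy. This step's barrier goes from 53.1 kcal/mol in electronic energy to 48.3 kcal/mol in free energy: by -4.8 kcal/mol. -1.3 kcal/mol is the entropy term by itself: translation and nearly all rotation of the single molecule carry through to the saddle point unchanged. 90 steps of the class are counted: their median correction is -3.5 kcal/mol, and four of five run from -4.6 kcal/mol to -2.7 kcal/mol; this step's correction lies under that range. To estimate a further step of this class, take 3.5 kcal/mol off its electronic barrier and expect to be within 1.1 kcal/mol, as for at least four in five counted steps. 53.1 kcal/mol less 3.5 kcal/mol leaves 49.6 kcal/mol; computed: 48.3 kcal/mol; the gap, 1.3 kcal/mol, lies outside the margin.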